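Question: how high a barrier does a card of related reactions assign to the shift of a hydrogen from carbon to the neighbouring nitrogen in a hydroxypyrazole, and how does that estimate stand beside the calculation for the molecule itself?

Answer. Start with the drawings. The reactant is `Oc1ccn[nH]1`, written with labels as `Oc1c[cH:7][n:9][nH]1`. It is a ring of five atoms, three carbons and two adjacent nitrogens. One carbon carries the hydroxyl group, and the nitrogen next to that carbon already carries a hydrogen. The other nitrogen, N9, carries none, and it is bonded directly to C7, which holds H7. The product is `O[c+]1c[c-:7][nH:9][nH]1`. Here both nitrogens carry a hydrogen, C7 has none and is drawn with a negative formal charge, and the carbon bearing the hydroxyl group is drawn with a positive one. Reading one drawing against the other, two bonds change: C7-H7 breaks and N9-H7 forms. The ring skeleton stays connected as it was. C7 and N9 are neighbours, so at the transition state the reacting atoms C7, H7 and N9 form a ring of three atoms.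

What can be said about the height of such a barrier before this molecule is treated on its own? A set of related reactions supplies the numbers.

What makes these reactions one class: N9-H7 forms, and C7-H7 breaks; one reactant molecule; the data set of Grambow, Pattanaik and Green, computed anew at B3LYP-D3(BJ)/def2-SVP. Nothing else is shared by rule. The numbers of the class are counted over 52 of the reactions of this class from the data set of Grambow, Pattanaik and Green that we have computed anew, drawn by lot, each with a path of our own that joins its two ends.

An energy now needs its convention: the level is ωB97M-V/def2-TZVP//B3LYP-D3(BJ)/def2-SVP in the gas phase and the energies are given in electronic energy, unless something else is named; a barrier is counted from the minimum at the reactant end of the path.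

How close does such a card come for its own members? Tested on itself, it shows a mean absolute error of 7.1 kcal/mol for the card's own estimate of the barrier in electronic energy (the median of the other members), each member left out in turn. Counted another way, for 25% of the members the left-out estimate lies within two kcal/mol of the calculated barrier.

Where does the anchor lie? The card has a median barrier of the class of 75.6 kcal/mol in electronic energy above the minimum at the reactant end of the path. The spread around it is marked by a 10th-percentile barrier of the class of 66.1 kcal/mol and, at the other end, by a 90th-percentile barrier of the class of 88.1 kcal/mol. These three numbers describe the distribution, and the median is not this reaction's barrier.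

What does the card then say for the hydroxypyrazole? For this reaction, the class card's estimate of 75.5 kcal/mol for the barrier in electronic energy above the minimum at the reactant end of the path at ωB97M-V/def2-TZVP//B3LYP-D3(BJ)/def2-SVP in the gas phase, made without this reaction, came out 1.1 kcal/mol too low.

The molecule's own path was then followed from one minimum to the other. The climb to the saddle point comes out as a 76.6 kcal/mol barrier in electronic energy above the minimum at the reactant end of the path at ωB97M-V/def2-TZVP//B3LYP-D3(BJ)/def2-SVP in the gas phase. How does the product with its two formal charges stand against the reactant? The calculation finds a reaction energy of 46.1 kcal/mol in electronic energy between the minima at the two ends of the path at ωB97M-V/def2-TZVP//B3LYP-D3(BJ)/def2-SVP in the gas phase. On the place of the saddle point along the path, this is a central transition state.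

Last, the geometry of the three reacting atoms. How long is the bond to carbon at the saddle points of the card? Its range is marked by a 10th-percentile C7-H7 length of 1.35 Å at the transition states of the class and a 90th-percentile C7-H7 length of 1.60 Å. For the bond to nitrogen in the hydroxypyrazole, the class card's estimate of 1.18 Å for N9-H7 at the transition state, made without this reaction, came out 0.03 Å too short. For the bond to carbon, the class card's estimate of 1.39 Å for C7-H7 at the transition state, made without this reaction, came out 0.03 Å too long. The optimised saddle point itself has 1.21 Å for N9-H7 and 1.36 Å for C7-H7 at the transition state.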